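`COC[N:7]=[N+:3]=[N-:9].COC(=O)C[C:8]#[CH:4]`

One group changes, and only one. The group on N7 is methoxymethyl in one reaction and cyanomethyl in the other. I write out the methoxymethyl reaction: `COC[N:7]=[N+:3]=[N-:9].COC(=O)C[C:8]#[CH:4]>>COC[n:7]1[n:3][n:9][c:8](CC(=O)OC)[cH:4]1`. The cyanomethyl azide is `N#CC[N:7]=[N+:3]=[N-:9]`, and the alkyne `[CH:4]#[C:8]CC(=O)OC` is common to both. C8 carries the methylene and ester chain, and C4 carries hydrogen. N7-C4 forms and N9-C8 forms, so a five-membered ring closes. N3 stands between N7 and N9. The changed group sits directly on N7, an atom that gains a bond.

I have three questions. What does this change do to the barrier? Is the transition state still the same one? Which new bond do I ask about first?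

Before any energy, I fix the convention: energies are given in electronic energy at ωB97M-V/def2-TZVP//B3LYP-D3(BJ)/def2-SVP in the gas phase and a barrier is counted from the separated molecules, unless something else is named. In the calculation, going from the cyanomethyl member to the methoxymethyl member lowers the barrier in electronic energy above the separated molecules at ωB97M-V/def2-TZVP//B3LYP-D3(BJ)/def2-SVP in the gas phase by 1.1 kcal/mol, from 19.1 kcal/mol to 18.0 kcal/mol.

Now I look at the two transition states. For what comes next, the charges are IAO charges and the bond orders are of Wiberg's kind, in the IAO basis, at B3LYP-D3(BJ)/def2-SVP. I start at N7, the atom that carries the group. The bond to ask about is N7-C4. N7-C4 at the transition state of the cyanomethyl member, 2.21 Å, is longer than that bond at the transition state of the methoxymethyl member, 2.14 Å. Then I take the other new bond and the reacting atoms. Here the two members are about the same in the N9-C8 distance, the charge on N7, the charge on C4 and the charge on C8, all at the transition state.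

I turn to the two new bonds within each member. N7-C4 at the transition state of the cyanomethyl member, 2.21 Å, and N9-C8, 2.20 Å, are about the same. The methoxymethyl structure gets a different reading: N9-C8 at the transition state of the methoxymethyl member, 2.21 Å, is longer than N7-C4, 2.14 Å. How far has each bond come? At the transition state of the cyanomethyl member, N7-C4 and N9-C8 are about equally far along, and N7-C4 and N9-C8 are about equally far along at the transition state of the methoxymethyl member. Where do these structures stand on the path? The transition state is early in both members.

Then I check the charge on N9. The cyanomethyl structure has -0.14 e on N9 at the transition state of the cyanomethyl member, against -0.16 e on N9 at the transition state of the methoxymethyl member.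

Where does the step end? The reaction energy in electronic energy between the separate, relaxed molecules of the two sides at ωB97M-V/def2-TZVP//B3LYP-D3(BJ)/def2-SVP in the gas phase for the cyanomethyl member, -76.7 kcal/mol, and that for the methoxymethyl member, -77.3 kcal/mol, are about the same.

I come back to the one distance that differs. How do the barrier and the bond length at the transition state go in this pair?

In this pair the lower barrier in electronic energy above the separated molecules at ωB97M-V/def2-TZVP//B3LYP-D3(BJ)/def2-SVP in the gas phase goes with the shorter N7-C4 distance at the transition state.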